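Student: How high is the barrier when this nitrile oxide adds to cyclopropene, and what does the transition state look like?

Let us begin with what the forecaster could see and what it could see nothing of. It had the drawn structures, the list of bonds that change, and the question. It had no energy, no distance and no optimised geometry. The whole step reads `Fc1ccccc1[C:5]#[N+:4][O-:2].C1[CH:3]=[CH:7]1>>Fc1ccccc1[C:5]1=[N:4][O:2][C@@H:7]2C[C@H:3]12`. As for the names used from here on, partner A is `[O-:2][N+:4]#[C:5]c1ccccc1F`, which bears O2, N4 and C5, and partner B is `[CH:7]1=[CH:3]C1`, which bears C3 and C7. In the drawing, O2, N4 and C5 lie in a row, with the fluorophenyl ring attached to C5. C3 and C7 are the two doubly bonded carbons of a three-membered ring. C5-C3 forms and O2-C7 forms, so a five-membered ring closes and ends up fused to the three-membered one. C3-C7 drops to a single bond, and N4-C5 drops from a triple to a double bond. The five reacting atoms make up the ring of five atoms at the transition state.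

From these structures the forecaster reasoned toward four guesses. It thought that the small ring would be the decisive partner, and that its doubly bonded carbons would gain relief on moving toward tetrahedral geometry. It expected the pi orbitals of that ring to be unusually high in energy and easy to bend into the required shape. The forecaster concluded that the barrier should lie below that of an ordinary unactivated alkene. It also reasoned that the same relief would push the saddle point toward the reactant side, so that bonding would only be starting there. The fluorophenyl group was expected to stabilise the dipole slightly, and it was thought to add only slightly to the barrier. The forecaster judged the carbon end of the dipole to be the better bond former. It therefore expected the carbon-carbon contact to be the shorter of the two at the saddle point, and it expected the oxygen-carbon contact to be the longer.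

Now to the calculation, geometry before energy. About the course of the step, the path runs in one stage. The optimised saddle point has a single imaginary frequency of 421i cm-1. The carbon-carbon contact comes out as a C5-C3 distance of 2.27 Å at the transition state. The forecast of 2.25 Å for C5-C3 was 0.02 Å too short, which counts as a hit. For reference, the same pair of atoms ends at a C5-C3 distance of 1.49 Å at the product end of the path. On the oxygen side the saddle point shows an O2-C7 distance of 2.41 Å at the transition state. Here the forecast of 2.45 Å for O2-C7 was 0.04 Å too long, which counts as a hit. That bond settles at an O2-C7 distance of 1.41 Å at the product end of the path.

Distances are one view of the saddle point; bond orders are another. A word on terms: by bond order is meant the Wiberg bond order in the IAO basis, by charge the IAO charge, at B3LYP-D3(BJ)/def2-SVP. For the carbon-carbon contact, C5-C3 has covered 24% of the way to its product bond order at the transition state. For the oxygen-carbon contact, O2-C7 has covered 18% of the way to its product bond order. Averaged over both, the two forming bonds have made 21% of their change in bond order on average. On the position of the saddle point along the path, the blind forecast that the transition state would be early holds: the transition state is early.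

What does it cost to reach this geometry? The convention comes before any energy: the level is ωB97M-V/def2-TZVP//B3LYP-D3(BJ)/def2-SVP in the gas phase and the energies are given in free energy (harmonic, 1 M), unless something else is named; a barrier is counted from the complex of the two partners. Splitting the saddle point into its two molecules, the calculation finds 13.4 kcal/mol of electronic energy to distort partner A into its transition-state shape at B3LYP-D3(BJ)/def2-SVP in the gas phase. The other molecule needs 3.9 kcal/mol of electronic energy to distort partner B into its transition-state shape at B3LYP-D3(BJ)/def2-SVP in the gas phase. Against these costs stands an electronic interaction energy of -11.7 kcal/mol between the two distorted partners at the transition state at B3LYP-D3(BJ)/def2-SVP in the gas phase. The product end of the path lies at a -61.2 kcal/mol reaction energy in free energy (harmonic, 1 M) between the minima at the two ends of the path at ωB97M-V/def2-TZVP//B3LYP-D3(BJ)/def2-SVP in the gas phase.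

That leaves your first question, the height of the barrier. The computed answer is a barrier in free energy (harmonic, 1 M) above the complex of the two partners at ωB97M-V/def2-TZVP//B3LYP-D3(BJ)/def2-SVP in the gas phase that comes to 16.1 kcal/mol. The blind forecast of 12.0 kcal/mol for the barrier in free energy (harmonic, 1 M) above the complex of the two partners at ωB97M-V/def2-TZVP//B3LYP-D3(BJ)/def2-SVP in the gas phase was 4.1 kcal/mol too low.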